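The forecaster had the structures and the list of bonds that change, and nothing from the calculation. As drawn, the step runs `CC(=O)N[CH2:6][CH2:9][Se@@:2](C)=[O:7]>>CC(=O)N[CH:6]=[CH2:9].C[Se:2][OH:7]`. As drawn, from left to right, this step is a selenoxide syn elimination.

The drawing gives the connections. O7 is doubly bonded to Se2, which also carries a methyl group and is joined to C9. C9 is joined to C6, and C6 carries H6 and the nitrogen of an acetyl amide. H6-O7 forms, H6-C6 breaks and C9-Se2 breaks. C6-C9 rises to a double bond, and Se2-O7 drops to a single bond. The drawing leaves three things open: how high the barrier stands, how stretched the bonds to H6 are at the saddle point, and where along the way that saddle point lies.

The forecaster reasoned that the selenoxide oxygen O7 would be strongly basic. It reasoned that the carbon-selenium bond would be weak and long, and that both features should ease the climb. The forecaster thought that the nitrogen on C6 would help the removal of H6, though the acetyl group on that nitrogen should damp its donor power. The forecaster judged that a methyl group on selenium would help the carbon-selenium cleavage less than an aryl group. The forecaster concluded that these effects would leave a barrier somewhat under that of a plain dialkyl selenoxide. The forecaster pictured H6 about midway between C6 and O7, and it guessed a stretched length for each of the two bonds to H6 from that picture. It concluded that the transition state would be central.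

Before any height can be judged, the scale has to be fixed. What follows is electronic energy at ωB97X-D/def2-TZVP on geometries from B3LYP-D3(BJ)/def2-SVP in the gas phase wherever nothing else is named, with each barrier counted from the reactant at its lowest located minimum.

Is there a saddle point joining the two sides? The calculation locates one, with a single imaginary frequency of 1179i cm-1. How high does it stand? The climb comes out as a 29.5 kcal/mol barrier in electronic energy above the reactant at its lowest located minimum at ωB97X-D/def2-TZVP//B3LYP-D3(BJ)/def2-SVP in the gas phase. The blind forecast of 22.0 kcal/mol for the barrier in electronic energy above the reactant at its lowest located minimum at ωB97X-D/def2-TZVP//B3LYP-D3(BJ)/def2-SVP in the gas phase lies 7.5 kcal/mol under the calculated value. And what is the balance of the whole step? Its two ends are separated by a reaction energy in electronic energy between the separate, relaxed molecules of the two sides at ωB97X-D/def2-TZVP//B3LYP-D3(BJ)/def2-SVP in the gas phase that comes to 1.0 kcal/mol.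

Next come the distances, beginning with the bond that H6 leaves. The optimised structure has H6-C6 at 1.10 Å at the reactant end of the path and H6-C6 at 1.34 Å at the transition state. The forecast of 1.35 Å for H6-C6 is 0.01 Å longer than the calculated value and counts as a hit. What of the bond that H6 enters? Its two values are H6-O7 at 0.97 Å at the product end of the path and H6-O7 at 1.28 Å at the transition state. The forecast of 1.30 Å for H6-O7 is 0.02 Å longer than the calculated value and counts as a hit. The third drawn bond appears as C9-Se2 at 2.00 Å at the reactant end of the path, then as C9-Se2 at 2.46 Å at the transition state.

Lengths alone give no common measure across such different bonds, so how far has each one come? For that question, the charges are IAO charges and the bond orders are of Wiberg's kind, in the IAO basis, at B3LYP-D3(BJ)/def2-SVP. The saddle point carries H6-C6 with a bond order of 0.48 at the transition state, H6-O7 with a bond order of 0.41 and C9-Se2 with a bond order of 0.47. Beside these stands C6-C9 with a bond order of 1.32. What happens to the charges on the selenium and oxygen atoms? The path opens with 1.10 e on Se2 at the reactant end of the path and -0.88 e on O7, and the saddle point has 0.73 e on Se2 at the transition state and -0.71 e on O7.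

Now the progress of each bond. H6-C6 has covered 50% of the way to its product bond order, and H6-O7 has covered 49% of the way to its product bond order. H6-C6 and H6-O7 are about equally far along at the transition state, and along the path H6-C6 and H6-O7 change together. For the heavy-atom bond, C9-Se2 has covered 44% of the way to its product bond order at the transition state. What moves in the imaginary mode itself? Of the stretching of the three forming and breaking bonds in the imaginary mode, H6-O7 makes up 51%; of the stretching of the three forming and breaking bonds in the imaginary mode, H6-C6 makes up 49%; of the stretching of the three forming and breaking bonds in the imaginary mode, C9-Se2 makes up 0%. Is there a pause anywhere between the two ends? Along the path the bonds change in one stage. On average the three forming and breaking bonds stand at 47% of their change in bond order at the transition state. That leaves the look of the saddle point: the blind forecast that the transition state would be central holds: the saddle point is central.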